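The two reactants are `CC(=O)[CH:7]=[N+:8]=[N-:4]` and `COC[C:2](C)=[CH2:3]`. In the first, C7 bears one hydrogen and an acetyl group and is joined to N8, which carries the formal positive charge; N4 is the terminal nitrogen with the formal negative charge. In the second, C2 bears a methyl group and a methoxymethyl group, while C3 is an unsubstituted methylene end. The product `COC[C@:2]1(C)[C@@H:7](C(C)=O)[N:8]=[N:4][CH2:3]1` shows what must happen. C7-C2 forms and N4-C3 forms, C2-C3 drops to a single bond, and C7-N8 drops to a single bond. C2 ends up bonded to four carbon atoms, next to the carbon that carries the acetyl group. At the saddle point the reacting atoms form a ring of five atoms, with the acetyl carbonyl group s-trans to the reacting C7-N8 double bond.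

From the structures one would expect a barrier above that of an unsubstituted dipole with a plain alkene. The forecaster reasoned that the substituted carbon is the less accessible end of the alkene. It reasoned also that the acetyl-bearing dipole would place its carbon more willingly on the unsubstituted end. For the reaction energy the forecaster argued that trading two pi bonds for two sigma bonds should release much energy. It thought that the lost conjugation of acetyl group and diazo unit would take back part of the gain.

The convention comes before any value: barriers are counted from the separated molecules; unless something else is named they are given in electronic energy, in the gas phase, at ωB97M-V/def2-TZVP//B3LYP-D3(BJ)/def2-SVP. For this saddle point the calculation gives a barrier of 21.2 kcal/mol in electronic energy above the separated molecules at ωB97M-V/def2-TZVP//B3LYP-D3(BJ)/def2-SVP in the gas phase. On the height of the climb, the blind forecast of 21.0 kcal/mol for the barrier in electronic energy above the separated molecules at ωB97M-V/def2-TZVP//B3LYP-D3(BJ)/def2-SVP in the gas phase lies 0.2 kcal/mol under the calculated value and counts as a hit. The two sides of the step are linked by a reaction energy in electronic energy between the separate, relaxed molecules of the two sides at ωB97M-V/def2-TZVP//B3LYP-D3(BJ)/def2-SVP in the gas phase that comes to -32.6 kcal/mol. The blind forecast of -28.0 kcal/mol for the reaction energy in electronic energy between the separate, relaxed molecules of the two sides at ωB97M-V/def2-TZVP//B3LYP-D3(BJ)/def2-SVP in the gas phase lies 4.6 kcal/mol over the calculated value.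

The two partners can also meet in a complex ahead of the saddle point. For the same saddle point the computed result is then a barrier of 26.3 kcal/mol in electronic energy above the complex of the two partners at ωB97M-V/def2-TZVP//B3LYP-D3(BJ)/def2-SVP in the gas phase.

The level of theory can be varied on fixed geometries: with the saddle point and the minima on both sides kept as optimised at B3LYP-D3(BJ)/def2-SVP, the barrier in electronic energy above the separated molecules in the gas phase comes to 16.5 kcal/mol at B3LYP-D3(BJ)/def2-SVP, 18.1 kcal/mol at M06-2X/6-31G(d), 19.0 kcal/mol at PBE0-D3(BJ)/def2-TZVP, 20.7 kcal/mol at ωB97X-D/6-311+G(d,p) and 21.2 kcal/mol at ωB97M-V/def2-TZVP.

The continuum models come last, beginning with acetonitrile: going from the gas phase to a conductor-like polarizable continuum model of acetonitrile at B3LYP-D3(BJ)/def2-SVP, in electronic energy, raises the barrier, counted from the separated molecules, by 1.1 kcal/mol. With the other model of that medium, going from the gas phase to the SMD (solvation model based on density) continuum model of acetonitrile at B3LYP-D3(BJ)/def2-SVP, in electronic energy, moves the barrier, counted from the separated molecules, by 0.3 kcal/mol, which counts as about the same. For toluene, going from the gas phase to a conductor-like polarizable continuum model of toluene at B3LYP-D3(BJ)/def2-SVP, in electronic energy, moves the barrier, counted from the separated molecules, by 0.7 kcal/mol, which counts as about the same.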